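Student: What happens in `C=[N:1][CH2:2][C:5](C)(O)[O:4]C>>C=[N:1][C:5](C)(O)[CH2:2][O:4]C`, and how high is the barrier?

Tutor: The forecaster thought at once of a dyotropic rearrangement, with N1 and O4 expected to trade places across the carbon-carbon bond in one motion. You can read the bookkeeping off the drawing. The bonds C2-N1 and C5-O4 break, while C5-N1 and C2-O4 form. C5 carries a methyl group and a hydroxyl group, and C2 is a methylene carbon.

The forecaster reasoned that both groups would have to pass over the carbon-carbon bond at once. It expected no lone-pair assistance of the kind that eases ionic migrations, and it thought the motion should be governed by orbital topology. The forecaster argued that the substituents should help a little. Tertiary, oxygen-rich C5 should stabilise partial positive charge if its bond to O4 loosened. The hydroxyl lone pairs might push electron density toward C5 as O4 departed. The forecaster judged the imine nitrogen a modest migrating group. It concluded that the barrier should lie somewhat below the worst cases for purely alkyl shifts. A hemiacetal carbon and a hemiaminal carbon should be close in energy, so the transition state should be roughly centered. The forecaster pictured the breaking C2-N1 bond and the forming C2-O4 bond stretched to one shared length, and it expected a symmetric geometry.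

Now let us go to the calculation, one item at a time. The optimised saddle point has a single imaginary frequency of 764i cm-1, and its reacting atoms form a ring of four atoms.

Begin at C2, which gives up nitrogen and takes up oxygen. The calculation has C2-N1 measuring 1.44 Å at the reactant end of the path and then C2-N1 measuring 2.01 Å at the transition state. The forecast of 2.05 Å for C2-N1 is 0.04 Å longer than the calculated value and counts as a hit. Reading the oxygen bond back from the product, the computed geometry shows C2-O4 measuring 1.41 Å at the product end of the path and C2-O4 measuring 1.93 Å at the transition state. For that distance, the forecast of 2.05 Å for C2-O4 is 0.12 Å longer than the calculated value and counts as a hit.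

Next comes C5, which trades oxygen for nitrogen. In the computed structures we meet C5-O4 measuring 1.42 Å at the reactant end of the path and C5-O4 measuring 2.19 Å at the transition state. Its new partner comes with C5-N1 measuring 2.31 Å and C5-N1 measuring 1.45 Å at the product end of the path.

How far has each bond come? Here the charges are IAO charges and the bond orders are of Wiberg's kind, in the IAO basis, at B3LYP-D3(BJ)/def2-SVP. The two bonds that break have C5-O4 with a bond order of 0.17 at the transition state and C2-N1 with a bond order of 0.39. The two that form have C2-O4 with a bond order of 0.37 and C5-N1 with a bond order of 0.20. C5-O4 stands at 82% of its change in bond order, and C2-N1 stands at 63% of its change in bond order. C2-O4 stands at 36% of its change in bond order, and C5-N1 stands at 20% of its change in bond order. On average the four forming and breaking bonds stand at 50% of their change in bond order. The calculation also reports a synchronicity of 0.70 at the transition state. Turning to the look of the saddle point as a whole, the blind forecast that the transition state would be central holds: this is a central transition state. Along the path C5-O4 changes before C5-N1, and along the path C2-N1 changes before C5-N1. The path has a single stage.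

Next, the motion itself: C2-N1 makes up 44% of the stretching of the four forming and breaking bonds in the imaginary mode, and C2-O4 makes up 42% of the stretching of the four forming and breaking bonds in the imaginary mode. Of the remaining two, C5-N1 makes up 8% of the stretching of the four forming and breaking bonds in the imaginary mode, and C5-O4 makes up 6% of the stretching of the four forming and breaking bonds in the imaginary mode.

That leaves your question about height. For the energies, energies are given in electronic energy at ωB97M-V/def2-TZVP//B3LYP-D3(BJ)/def2-SVP in the gas phase, unless something else is named, and a barrier is counted from the minimum at the reactant end of the path. The step as a whole comes with a reaction energy in electronic energy between the minima at the two ends of the path at ωB97M-V/def2-TZVP//B3LYP-D3(BJ)/def2-SVP in the gas phase that comes to -1.4 kcal/mol. The climb to the saddle point comes out as a barrier in electronic energy above the minimum at the reactant end of the path at ωB97M-V/def2-TZVP//B3LYP-D3(BJ)/def2-SVP in the gas phase that comes to 92.5 kcal/mol. The blind forecast of 48.0 kcal/mol for the barrier in electronic energy above the minimum at the reactant end of the path at ωB97M-V/def2-TZVP//B3LYP-D3(BJ)/def2-SVP in the gas phase lies 44.5 kcal/mol under the calculated value.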